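Study notes, cycloaddition of a nitrile oxide to an enol ether. On one partner, `CC(=O)[C:2]#[N+:7][O-:6]`, C2 carries an acetyl group and is triply bonded to N7, and N7 carries O6; as drawn, N7 bears the formal plus and O6 the formal minus. The carbonyl carbon of the acetyl group sits directly on C2, but neither it nor its oxygen is a reacting atom. On the other partner, `C/[CH:8]=[CH:5]\OC`, the double bond joins C5 and C8. C5 holds a methoxy group and one hydrogen, C8 holds a methyl group and one hydrogen, and the methoxy and methyl groups stand cis across the double bond.

Written out with labels, the step is `CC(=O)[C:2]#[N+:7][O-:6].CO/[CH:5]=[CH:8]\C>>CO[C@H:5]1[C:2](C(C)=O)=[N:7][O:6][C@H:8]1C`.

Now read it forward. Which end goes to which? C2 bonds to C5, the carbon with the methoxy group, and O6 bonds to C8, the carbon with the methyl group. C2-C5 forms and O6-C8 forms: two new bonds, and nothing breaks. C5-C8 drops to a single bond. C2-N7 drops to a double bond, and that double bond stays in the ring of the product.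

The product as drawn has a five-membered ring, running C2, N7, O6, C8, C5 and back to C2. The acetyl group stays on C2, outside the ring, so the methoxy-bearing carbon ends up right beside the acetyl-bearing one, and the methyl-bearing carbon ends up beside the ring oxygen. C5 and C8 are both drawn as stereocentres in the product, each with its hydrogen and its group. At the transition state, the reacting atoms form a ring of five atoms.

No structure was relaxed in a solvent: each number there rests on single points at the gas-phase geometries and is set against the gas phase; energies are electronic, at B3LYP-D3(BJ)/def2-SVP, the barrier counted from the complex of the two partners; 0.5 kcal/mol or less counts as about the same.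

The saddle point in question is the one at which C2-C5 and O6-C8 form.

For this addition the calculation finds a barrier of 16.0 kcal/mol in the gas phase.

For acetonitrile, the conductor-like model raises the barrier by 0.3 kcal/mol; SMD raises it by 0.7 kcal/mol: the first counts as about the same as in the gas phase.

For toluene, the conductor-like model raises the barrier by 0.2 kcal/mol; SMD raises it by 0.6 kcal/mol: the first counts as about the same as in the gas phase.

Acetonitrile and toluene leave the barrier about where the other does, 0.1 kcal/mol apart, both in the conductor-like model.

By charge is meant the IAO charge.

The labelled atoms are C2, N7 and O6 of the acetyl-bearing partner and C5 and C8 of the methoxy-bearing partner; at them C2-C5 and O6-C8 form, C5-C8 drops to a single bond and C2-N7 drops to a double bond, with N7-O6 drawn single on both sides.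

The labelled atoms bear 0.20 e less charge, whatever its sign, at the transition state than at the reactant end of the path.

Take 100 steps computed alike whose labelled atoms bear over 0.10 e less charge, signs aside, at the transition state: acetonitrile in the conductor-like model lowers the barrier in 31 of them, leaves it about the same in 36 and raises it in 33; this step is among the 36 with about the same barrier; in SMD acetonitrile raises this step's barrier.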